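Which groups sit on or next to the reacting atoms of `CC(C)/[CH:3]=[S+:8]/[O-:6].CCOC(=O)[C:5]#[CH:2]>>CCOC(=O)[C:5]1=[CH:2][C@@H:3](C(C)C)[S:8][O:6]1`? An isopropyl group and one hydrogen sit on C3, one hydrogen sits on C2, and an ethyl ester group sits on C5. The step drawn here, read from left to right, is a 1,3-dipolar cycloaddition of a sulfine (a thiocarbonyl oxide) to an alkyne. This sulfine has two forms, and this step starts from the one with the larger group on carbon across from the oxygen; its barrier and reaction energy count from that form alone.

What does each molecule bring to the step? The sulfine is a chain of three atoms: C3 is double-bonded to S8, and S8 is single-bonded to O6, with a formal positive charge on S8 and a formal negative charge on O6. The second molecule has a triple bond between C2 and C5: C2 is the terminal carbon of the alkyne, and C5 is joined to the carbonyl carbon of the ester.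

Which bonds are new? Two bonds form: C3-C2 joins the carbon of the sulfine to the terminal alkyne carbon, and O6-C5 joins the oxygen of the sulfine to the ester-bearing carbon.

What becomes of the multiple bonds? C3-S8 drops to a single bond, and C2-C5 is a double bond in the product.

What does the product look like? It is a neutral ring of five atoms, C5, C2, C3, S8 and O6, with the formal charges gone and a defined configuration drawn at C3.

All barriers rest on electronic energies from B3LYP-D3(BJ)/def2-SVP; nothing was optimised in a solvent model: the gas-phase geometries are kept, and the energy in such a model is computed on them as they are; barriers are heights above the separated molecules. This step's barrier stands at 7.4 kcal/mol in the gas phase and at 8.2 kcal/mol in a conductor-like polarizable continuum model of toluene; the shift with the change of medium is +0.8 kcal/mol. Across the 695 steps counted in this class, this change of medium moves the barrier by +1.7 kcal/mol in the median; +0.9 kcal/mol to +2.3 kcal/mol covers eight of ten steps; this step belongs to those counted and lies below that span. If a further step of this class is in question, the barrier in the gas phase plus 1.7 kcal/mol serves as the estimate of the one in the conductor-like model of toluene, in most cases within 0.8 kcal/mol (so far does the span reach from its median); the margin is on the shift alone, not on how true the continuum model is. With this step's own numbers the rule reads 7.4 kcal/mol plus 1.7 kcal/mol, or 9.1 kcal/mol, while the conductor-like model of toluene gives 8.2 kcal/mol, so that 0.9 kcal/mol lies between the two, outside the margin; had nothing been added, only 0.8 kcal/mol would lie between the two: this step is served better without the rule.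

How often such an estimate holds was counted on some computed cases of the class; for further cases it may hold less often.

Oxidised sulfur needs a larger basis than def2-SVP. B3LYP-D3(BJ)/def2-SVP puts this step's gas-phase barrier too low: on the same geometries ωB97M-V/def2-TZVP gives 18.8 kcal/mol.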